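`C[C@H](c1ccc(Cl)cc1)[CH:6]=[O+:9][BH3-:8]`

C6 carries one hydrogen, a double bond to O9 and a neighbouring carbon that bears a methyl group and a para-chlorophenyl ring. O9 is also bonded to B8 and has a formal positive charge. B8 has a formal negative charge and three hydrogens, among them H8.

The step as drawn is `C[C@H](c1ccc(Cl)cc1)[CH:6]=[O+:9][BH3-:8]>>C[C@H](c1ccc(Cl)cc1)[CH2:6][O:9][BH2:8]`. As drawn, from left to right, this step is a hydride shift from boron to carbon in the Lewis adduct of a borane and a carbonyl compound. The new bond H8-C6 forms, B8-H8 breaks, and C6-O9 drops to a single bond.

How easy should this move be? The forecaster reasoned that boron on O9 would draw electron density away from C6. It thought that the anionic boron would make H8 very nucleophilic. It expected the stretch of B8-H8 to keep the barrier from vanishing. Overall, the shift should be easy.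

What energy change should the step bring? The forecaster reasoned that a strong carbon-hydrogen bond and a strong boron-oxygen bond would replace a weaker boron-hydrogen bond and the pi part of the carbonyl. It expected a strongly exothermic step.

How high is the barrier? What follows is electronic energy at ωB97M-V/def2-TZVP on geometries from B3LYP-D3(BJ)/def2-SVP in the gas phase wherever nothing else is named, with each barrier counted from the reactant at its lowest located minimum. The calculation finds a 13.6 kcal/mol barrier in electronic energy above the reactant at its lowest located minimum at ωB97M-V/def2-TZVP//B3LYP-D3(BJ)/def2-SVP in the gas phase. The blind forecast of 7.0 kcal/mol for the barrier in electronic energy above the reactant at its lowest located minimum at ωB97M-V/def2-TZVP//B3LYP-D3(BJ)/def2-SVP in the gas phase lies 6.6 kcal/mol under the calculated value.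

What does zero-point energy do to that count? Zero-point energy is the vibrational energy that a molecule retains even in its lowest state. With that term, the saddle point carries a 12.6 kcal/mol barrier in electronic energy with zero-point energy above the reactant at its lowest located minimum at ωB97M-V/def2-TZVP//B3LYP-D3(BJ)/def2-SVP in the gas phase. Going from electronic energy to electronic energy with zero-point energy at B3LYP-D3(BJ)/def2-SVP in the gas phase moves the barrier, counted from the reactant at its lowest located minimum, by 1.0 kcal/mol, which counts as about the same.

And the thermal terms? Enthalpy comes next, with a 12.4 kcal/mol barrier in enthalpy above the reactant at its lowest located minimum at ωB97M-V/def2-TZVP//B3LYP-D3(BJ)/def2-SVP in the gas phase. Going from electronic energy to enthalpy at B3LYP-D3(BJ)/def2-SVP in the gas phase lowers the barrier, counted from the reactant at its lowest located minimum, by 1.2 kcal/mol.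

What of free energy? The harmonic treatment gives a 13.0 kcal/mol barrier in free energy (harmonic, 1 atm) above the reactant at its lowest located minimum at ωB97M-V/def2-TZVP//B3LYP-D3(BJ)/def2-SVP in the gas phase. Changing the standard state brings a 13.0 kcal/mol barrier in free energy (harmonic, 1 M) above the reactant at its lowest located minimum at ωB97M-V/def2-TZVP//B3LYP-D3(BJ)/def2-SVP in the gas phase. The treatment of low modes after Grimme yields a 13.0 kcal/mol barrier in free energy (low modes after Grimme, 1 atm) above the reactant at its lowest located minimum at ωB97M-V/def2-TZVP//B3LYP-D3(BJ)/def2-SVP in the gas phase. Its counterpart at the other standard state is a 13.0 kcal/mol barrier in free energy (low modes after Grimme, 1 M) above the reactant at its lowest located minimum at ωB97M-V/def2-TZVP//B3LYP-D3(BJ)/def2-SVP in the gas phase.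

From where else can the count start? Another starting point is the end of the path itself, which carries a 13.5 kcal/mol barrier in electronic energy above the minimum at the reactant end of the path at ωB97M-V/def2-TZVP//B3LYP-D3(BJ)/def2-SVP in the gas phase.

Where does the step lead? The path ends with a -37.7 kcal/mol reaction energy in electronic energy between the minima at the two ends of the path at ωB97M-V/def2-TZVP//B3LYP-D3(BJ)/def2-SVP in the gas phase. Its companion figure is a -37.2 kcal/mol reaction energy in electronic energy between the minima at the two ends of the path at B3LYP-D3(BJ)/def2-SVP in the gas phase. The separate molecules give a -38.7 kcal/mol reaction energy in electronic energy between the separate, relaxed molecules of the two sides at ωB97M-V/def2-TZVP//B3LYP-D3(BJ)/def2-SVP in the gas phase. The blind forecast of -40.0 kcal/mol for the reaction energy in electronic energy between the separate, relaxed molecules of the two sides at ωB97M-V/def2-TZVP//B3LYP-D3(BJ)/def2-SVP in the gas phase lies 1.3 kcal/mol under the calculated value and counts as a hit.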